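Notes to self on the hydrogen shift in the methyl-substituted pyrrole `C[c:6]1[cH:5][cH:8]c[nH:2]1`, going to `C[C+]1C[C-]=CN1`.

To the forecaster this was an unassisted shift of a hydrogen between two neighbouring ring carbons. It pictured the hydrogen bridging the two carbons with a partial bond to each. The forecaster reasoned that a bridging arrangement of this kind would be poorly bound. It also reasoned that the aromatic stabilization of the ring would be gone in the product. The forecaster thought that the nitrogen lone pair and the methyl group would ease the positive charge growing on C6, and that this help would be small. It mistakenly thought that the negative charge on C8 would spread through the remaining ring double bond toward nitrogen, but the lone pair of this vinyl anion lies in the ring plane and cannot conjugate with that bond. The forecaster concluded that the product should lie high above the reactant, so the transition state would look like the product. From that it expected a barrier above what hydrogen transfers usually cost. For the geometry, the forecaster inferred that the new bond to C5 should already be short, while it expected the old bond to C8 to be stretched further.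

What the drawings say, for my own bookkeeping. The labelled reaction is `C[c:6]1[cH:5][cH:8]c[nH:2]1>>C[C+:6]1[CH2:5][C-:8]=C[NH:2]1`. H8 starts on C8, and C8 is bonded to C5, which already carries one hydrogen. C5 is bonded to C6, the carbon with the methyl group, and C6 is bonded to N2. C8-H8 breaks. C5-H8 forms. In the product C5 holds two hydrogens, C6 is drawn with a formal positive charge and C8 with a formal negative one. The reacting atoms C5, C8 and H8 make a ring of three atoms at the transition state. No other molecule takes part.

Now the calculation, geometry to begin with. According to it, the path has a single stage. The hydrogen sets out with C8-H8 at 1.09 Å at the reactant end of the path. At the saddle point the calculation gives 1.20 Å for C5-H8 and 1.45 Å for C8-H8 at the transition state, and the shift finishes with C5-H8 at 1.11 Å at the product end of the path. The saddle point has a single imaginary frequency of 881i cm-1. Within that mode, C8-H8 makes up 84% of the stretching of the two forming and breaking bonds in the imaginary mode.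

How far have the bonds changed there? A convention note for later: bond orders are Wiberg bond orders in the IAO basis and charges are IAO charges, at B3LYP-D3(BJ)/def2-SVP. The calculation gives a bond order of 0.58 for C5-H8 at the transition state and a bond order of 0.29 for C8-H8. Averaged, the two forming and breaking bonds have made 68% of their change in bond order on average. The two ring bonds next to the methyl-bearing carbon are worth a look as well: the calculation gives a bond order of 1.23 for C6-C5 and a bond order of 1.37 for C6-N2.

Charges on the moving hydrogen and the carbon it leaves. The calculation starts from H8 with a charge of 0.14 e at the reactant end of the path and C8 with a charge of -0.21 e. At the saddle point it gives H8 with a charge of 0.26 e at the transition state and C8 with a charge of -0.39 e.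

Energies come next, and the convention has to be fixed once: energies are given in electronic energy at ωB97M-V/def2-TZVP//B3LYP-D3(BJ)/def2-SVP in the gas phase, unless something else is named, and a barrier is counted from the minimum at the reactant end of the path. The calculation gives an 82.8 kcal/mol barrier in electronic energy above the minimum at the reactant end of the path at ωB97M-V/def2-TZVP//B3LYP-D3(BJ)/def2-SVP in the gas phase. For the whole step it gives a reaction energy of 74.6 kcal/mol in electronic energy between the minima at the two ends of the path at ωB97M-V/def2-TZVP//B3LYP-D3(BJ)/def2-SVP in the gas phase.

Verdicts, guess by guess. On the height of the climb: the blind forecast of 75.0 kcal/mol for the barrier in electronic energy above the minimum at the reactant end of the path at ωB97M-V/def2-TZVP//B3LYP-D3(BJ)/def2-SVP in the gas phase came out 7.8 kcal/mol too low. On where the saddle point sits along the path: the blind forecast that the transition state would be late holds: this is a late transition state. On the new bond: the blind forecast of 1.30 Å for C5-H8 at the transition state came out 0.10 Å too long, which counts as a hit. On the old bond: the forecast of 1.40 Å for C8-H8 came out 0.05 Å too short, which counts as a hit.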